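`C[C:9]#[N+:4][O-:5].C1CC1[C:2]#[CH:1]>>C[c:9]1[n:4][o:5][cH:1][c:2]1C1CC1`

`Fc1ccc([C:9]#[N+:4][O-:5])cc1.C1CC1[C:2]#[CH:1]>>Fc1ccc(-[c:9]2[n:4][o:5][cH:1][c:2]2C2CC2)cc1`

Read from left to right, both reactions drawn here are of one class: each is a 1,3-dipolar cycloaddition of a nitrile oxide to an alkyne.

The methyl member and the 4-fluorophenyl member share one alkyne, cyclopropylacetylene: the terminal carbon C1 carries a hydrogen and is triple-bonded to C2, and C2 carries a three-membered carbon ring. The partner of this alkyne in each case is a nitrile oxide, a chain of C9, N4 and O5 with a triple bond between C9 and N4, a formal positive charge on N4 and a formal negative charge on O5. In both members two bonds form, C9-C2 and O5-C1, and no bond is drawn as breaking. C9-N4 and C2-C1, triple in the reactants, stand in the products as bonds of a new ring, and the formal charges are gone from the drawing. That ring has five atoms, in the sequence C9, N4, O5, C1, C2.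

The one group that differs stands on C9, an atom at which a new bond forms. In the methyl member it is a methyl group. In the 4-fluorophenyl member it is a six-membered benzene ring joined to C9 through one ring carbon, with fluorine on the ring carbon opposite. Each product is an isoxazole that keeps these substituents on C9, C2 and C1.

Each structure is the one optimised in the gas phase, with the solvent model added by a single-point calculation; both members' barriers are counted from the separated molecules; the kind of energy and the level stay the same throughout: electronic energy, at B3LYP-D3(BJ)/def2-SVP; which barrier is the lower is said only for gaps over 1.0 kcal/mol.

The methyl member comes to a barrier of 12.9 kcal/mol in the gas phase, the 4-fluorophenyl member to one of 11.8 kcal/mol; the 4-fluorophenyl member's is the lower by 1.1 kcal/mol.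

The methyl member's barrier stands at 14.0 kcal/mol and the 4-fluorophenyl member's at 12.9 kcal/mol in a conductor-like polarizable continuum model of toluene; between the two lies a gap of 1.1 kcal/mol, the 4-fluorophenyl member being the lower.

The methyl member's barrier moves by +1.1 kcal/mol from the gas phase to the conductor-like model of toluene, the 4-fluorophenyl member's by +1.1 kcal/mol: taken as the 4-fluorophenyl member's barrier less the methyl member's, the gap is -1.1 kcal/mol before the change and after, the same to the tenth.

Among 342 counted pairs that 234 reactions of the class form, a single barrier moves by a median of 1.1 kcal/mol, the gap of a pair by a median of 0.2 kcal/mol, signs left aside; eight of ten gaps stay within 0.5 kcal/mol; of the 180 pairs whose gap is called in the gas phase, the order in the conductor-like model of toluene is the same in 162, the reverse in none and too close to call in 18; this pair is one of those counted.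

If a further pair of this class is in question, the gap in the gas phase carries over to the conductor-like model of toluene as it is, within 0.5 kcal/mol in eight cases of ten; a barrier by itself moves by 1.1 kcal/mol in the median, at least twice as far as a gap (0.2 kcal/mol); none of these numbers says how accurate the continuum model is.

For this pair the gap's move is 0.0 kcal/mol: within the 0.5 kcal/mol that covers eight cases of ten; the 4-fluorophenyl member has the lower barrier in the gas phase and in the conductor-like model of toluene alike: the order holds.

How often such an estimate holds was counted on some computed cases of the class; for further cases it may hold less often.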